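Start with me at the reactant end of the path, where you have two molecules and every bond is still as drawn. Here is the reaction you are going to follow: `C[CH:5]=[N+:7]=[N-:6].C[C:3]#[C:2]Cc1ccccc1>>C[C@@H:5]1[N:7]=[N:6][C:3](C)=[C:2]1Cc1ccccc1`. The step drawn here, read from left to right, is a 1,3-dipolar cycloaddition of a diazo compound to an alkyne. Take the left side one molecule at a time. In `C[CH:5]=[N+:7]=[N-:6]` you see a chain of three atoms: C5, which carries a methyl group and a hydrogen, then N7, with the formal positive charge, then the terminal N6, with the formal negative charge. In `C[C:3]#[C:2]Cc1ccccc1` a triple bond joins C3, which carries a methyl group, to C2, which carries a benzyl group. Now read the right side, `C[C@@H:5]1[N:7]=[N:6][C:3](C)=[C:2]1Cc1ccccc1`. You find a ring of five atoms, running C5, N7, N6, C3, C2 and back to C5. Two bonds must form to close that ring: C5-C2 and N6-C3. C5-N7 drops to a single bond. C2-C3 is drawn triple on the left and double on the right. The two methyl groups, the hydrogen on C5 and the benzyl group are drawn on the same atoms on both sides, and the formal charges on N7 and N6 are gone from the drawing.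

You need two conventions for the walk along the path. Unless something else is named, an energy here is an electronic energy at B3LYP-D3(BJ)/def2-SVP in the gas phase and a barrier is counted from the complex of the two partners. The bond orders are of Wiberg's kind, in the IAO basis and the charges are IAO charges. Each point you meet gives its place on the path, its energy, and the length and bond order of C5-C2 and N6-C3. Now keep your eye on two pairs of atoms, C5 with C2 and N6 with C3. At 1% of the stretch of the path in which the bonds change, the electronic energy at B3LYP-D3(BJ)/def2-SVP in the gas phase is 11.3 kcal/mol above the complex of the two partners, with C5-C2 at 2.66 Å (bond order 0.06), N6-C3 at 2.63 Å (0.05).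

Where does the transition state lie? The transition state is reached at 31% of the stretch of the path in which the bonds change. How high is it? The computed climb comes out as a barrier of 19.4 kcal/mol at B3LYP-D3(BJ)/def2-SVP in the gas phase, in electronic energy, above the complex of the two partners, set beside a barrier of 21.2 kcal/mol at ωB97M-V/def2-TZVP//B3LYP-D3(BJ)/def2-SVP in the gas phase, in electronic energy, above the complex of the two partners. Is that point early or late? Early or late is judged here by the bond orders: on average the two forming bonds have come 26% of their way at the transition state (early under 40%, late over 60%), which makes it early; the place on the way, in per cent of the stretch, is a second measure. The path runs in one stage.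

Now return to C5-C2 and N6-C3. At 96% of the stretch of the path in which the bonds change, the electronic energy at B3LYP-D3(BJ)/def2-SVP in the gas phase is 36.3 kcal/mol below the complex of the two partners, with C5-C2 at 1.56 Å (bond order 0.97), N6-C3 at 1.60 Å (0.95). The path goes on beyond the point at 96% of that stretch: the energy there is still 12.7 kcal/mol above the minimum at the product end of the path. The calculation gives a reaction energy of -49.0 kcal/mol at B3LYP-D3(BJ)/def2-SVP in the gas phase, in electronic energy, between the minima at the two ends of the path.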